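The step as drawn is `COC(=O)[N-:1]/[N+:2](C)=[N:7]/C.CS[C:5]#[CH:6]>>COC(=O)[N:1]1[N:2](C)[N:7](C)[C:5](SC)=[CH:6]1`. As drawn, from left to right, this step is a 1,3-dipolar cycloaddition of an azimine to an alkyne. Two bonds have to be made, N7-C5 and N1-C6, and neither exists on the left of the arrow. None has to be broken outright: N7-N2 drops to a single bond, and the triple bond C5-C6 is drawn as a double bond on the right. The first reactant is an open chain of three nitrogen atoms, N1, N2 and N7. N1 carries the negative formal charge and a methoxycarbonyl group, attached through its carbonyl carbon. N2, in the middle, carries the positive formal charge and a methyl group, and N7, doubly bonded to N2, carries a second methyl group. The second reactant is a terminal alkyne: C6 bears a hydrogen atom, and C5 bears a methylthio group. The product is a single neutral molecule built on a five-membered ring of N1, N2, N7, C5 and C6, in which the carbon next to N7 bears the sulfur and the carbon next to N1 bears the hydrogen. Each of its three nitrogen atoms has three neighbours, and the drawing shows no formal charge. The two levels differ in how the energy is computed, not in the structures: the geometries are those of B3LYP-D3(BJ)/def2-SVP; a reaction energy is the difference between the separate, relaxed molecules of the two sides; the energies are electronic, in the gas phase. At B3LYP/def2-SVP this step's reaction energy is -58.1 kcal/mol; at B3LYP-D3(BJ)/def2-SVP it is -66.6 kcal/mol; the shift is -8.5 kcal/mol. Among the 413 steps counted for this class, the shift has a median of -8.1 kcal/mol, eight of ten from -9.8 kcal/mol to -6.8 kcal/mol; this step, one of those counted, lies inside that span. Given a further step of the class, the estimate of the reaction energy at B3LYP-D3(BJ)/def2-SVP is the value at B3LYP/def2-SVP less 8.1 kcal/mol, usually to within 1.7 kcal/mol, that span's farthest reach from its median; such a margin covers the move from one level to the other and says nothing of the error left at the second. On this step: -58.1 kcal/mol less 8.1 kcal/mol gives -66.2 kcal/mol; at B3LYP-D3(BJ)/def2-SVP the calculation gives -66.6 kcal/mol; the difference, 0.4 kcal/mol, is inside the margin.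

How often such an estimate holds was counted on some computed cases of the class; for further cases it may hold less often.

With the geometries unchanged, a better level, ωB97M-V/def2-TZVP, gives this step a reaction energy of -64.6 kcal/mol.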